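In the reaction as drawn, `C[C@@H:1]1[CH:6]=[C:3](c2ncco2)[CH2:2][C:9](=O)[O:8]1>>C/[CH:1]=[CH:6]\[C:3](c1ncco1)=[CH2:2].O=[C:9]=[O:8]`, a methyl group and a hydrogen sit on C1, the stereocentre of the reactant, and an oxazole ring, joined through the carbon between its nitrogen and its oxygen, sits on C3. As drawn, from left to right, this step is a retro-hetero-Diels-Alder loss of carbon dioxide from a 3,6-dihydro-2-pyranone to a diene. The reactant is a six-membered ring ester, and C1, C6, C3, C2, C9 and O8 make up its ring. C6 bears one hydrogen and is joined to C3 by the ring double bond. C2 is a methylene group between C3 and C9. C9 is the carbonyl carbon: it bears the oxygen outside the ring and is bonded to the ring oxygen O8, which in turn is bonded to C1. C1 and C2 therefore stand at the two ends of the ring's carbon-carbon double bond, one on C6 and one on C3, and the O8-C9 unit bridges them. Two ring bonds break: C2-C9 and C1-O8. C2-C3 rises to a double bond, and C2 is now a terminal methylene end with its two hydrogens. C6-C1 rises to a double bond, drawn with the methyl group on C1 and C3 on C6 cis to each other, and each of these two carbons bears one hydrogen. The two new double bonds of the diene are linked by C3-C6, which drops to a single bond. O8-C9 rises to a double bond, and C9, with its two oxygens, is the carbon of carbon dioxide. C1 is no longer a stereocentre, and the oxazole ring, still on C3, has no atom among those whose bonds change. Both barriers count from the reactant at its lowest located minimum, at B3LYP-D3(BJ)/def2-SVP in the gas phase, with geometries and harmonic frequencies of that level; in this class one molecule passes through the saddle point. Vibrations keep half a quantum each even at absolute zero: the zero-point energy; its change on the way to the saddle point goes into the barrier. This reaction's barrier: 42.3 kcal/mol in electronic energy, 39.9 kcal/mol with zero-point energy; the correction is -2.4 kcal/mol. In the 491 reactions counted for this class the median correction is -2.5 kcal/mol, four in five from -2.8 kcal/mol to -2.1 kcal/mol. What to try on a further reaction of the class: take off 2.5 kcal/mol, allow a margin of 0.4 kcal/mol; at least four cases in five stayed inside that. 42.3 kcal/mol less 2.5 kcal/mol leaves 39.8 kcal/mol; computed: 39.9 kcal/mol; the gap, 0.1 kcal/mol, lies inside the margin.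

How often such an estimate holds was counted on some computed cases of the class; for further cases it may hold less often.

With the geometries unchanged, a better level, ωB97M-V/def2-TZVP, gives this step an electronic barrier of 49.9 kcal/mol.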